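Both reactions start from the diene `[CH2:4]=[C:7](C)[C:2](=[CH2:8])Cl`, with chlorine on C2 and a methyl group on C7. Its partner is an aldehyde: `O=CCF` in the fluoro member and `O=CCC(F)F` in the difluoromethyl member. The fluoro member, drawn with its labels, is `C[C:7](=[CH2:4])[C:2](Cl)=[CH2:8].FC[CH:6]=[O:1]>>C[C:7]1=[C:2](Cl)[CH2:8][C@@H:6](CF)[O:1][CH2:4]1`. Two bonds form, C8-C6 and C4-O1, while C6-O1, C4-C7 and C2-C8 drop to single bonds and C2-C7 rises to a double bond.

Where does the change sit? It stands on C6, the aldehyde carbon, which gains a bond. In the fluoro member, C6 carries a carbon with one fluorine. In the difluoromethyl member, a methylene lies between C6 and the carbon with two fluorines.

What should this do to the barrier? The forecaster reasoned that a fluorine on the carbon next to C6 would draw electron density from the carbonyl and make C6 more electrophilic. Two fluorines one carbon further out should withdraw more in total, but their effect at C6 should be weaker across the extra bond. The forecaster argued that the longer chain would also have freedom to give up at the transition state. It concluded that the fluoro member would have the lower barrier and guessed the gap from these effects.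

The level is ωB97M-V/def2-TZVP//B3LYP-D3(BJ)/def2-SVP in the gas phase, the energies are given in electronic energy and a barrier is counted from the separated molecules, unless something else is named. The blind forecast that the fluoro member would have the lower barrier holds: the barrier in electronic energy above the separated molecules at ωB97M-V/def2-TZVP//B3LYP-D3(BJ)/def2-SVP in the gas phase for the difluoromethyl member, 22.6 kcal/mol, is higher than that for the fluoro member, 21.3 kcal/mol. In figures for the two members, the barrier in electronic energy above the separated molecules at ωB97M-V/def2-TZVP//B3LYP-D3(BJ)/def2-SVP in the gas phase of the difluoromethyl member lies 1.3 kcal/mol above that of the fluoro member. As for the size of that separation, the blind forecast of 1.5 kcal/mol for the gap by which the fluoro member would lie below the other, both barriers taken in electronic energy above the separated molecules at ωB97M-V/def2-TZVP//B3LYP-D3(BJ)/def2-SVP in the gas phase, came out 0.2 kcal/mol too large, which counts as a hit.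

What do the transition states look like? Each is endo, and in each the reacting atoms form a ring of six atoms. C6 carries the changed group, which puts C8-C6 up for inspection, and then C4-O1. By bond order is meant the Wiberg bond order in the IAO basis, at B3LYP-D3(BJ)/def2-SVP. At the transition state of the fluoro member, C8-C6 is further along than C4-O1, and C8-C6 is further along than C4-O1 at the transition state of the difluoromethyl member. On the position along the path, the transition state is early in both members. Setting the geometries and bond changes side by side, the two members are about the same in the C8-C6 distance, the C4-O1 distance, the mean share of their change in bond order that the two forming bonds have made and the synchronicity, all at the transition state.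

Where does the step end? For the two products, the reaction energy in electronic energy between the separate, relaxed molecules of the two sides at ωB97M-V/def2-TZVP//B3LYP-D3(BJ)/def2-SVP in the gas phase for the fluoro member, -32.4 kcal/mol, and that for the difluoromethyl member, -32.9 kcal/mol, are about the same.

What does the method behind the geometries give for the barriers? There, the barrier in electronic energy above the separated molecules at B3LYP-D3(BJ)/def2-SVP in the gas phase for the fluoro member, 14.4 kcal/mol, is lower than that for the difluoromethyl member, 16.6 kcal/mol.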